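`C[Si](C)(C)C[CH2:4][C:2](=O)[N-:5][O:7][C:9](C)=O`

Start with the groups as drawn. The reactant is an anion, and the negative charge sits on N5. That nitrogen has the carbonyl carbon C2 on one side and O7 on the other. O7 in turn belongs to an acetyl group whose carbonyl carbon is C9. C2 also carries a two-carbon chain, attached through C4, and the far end of that chain bears a trimethylsilyl group. Silicon therefore stands two bonds away from C4. The whole change is `C[Si](C)(C)C[CH2:4][C:2](=O)[N-:5][O:7][C:9](C)=O>>C[C:9](=O)[O-:7].C[Si](C)(C)C[CH2:4][N:5]=[C:2]=O`. On the right of the arrow, O7 and C9 have left as a carboxylate ion. The other product is an isocyanate in which C4 sits on N5 and C2 keeps its oxygen. Reading the two sides against each other, C4-C2 breaks, N5-O7 breaks, C4-N5 forms, and C2-N5 rises to a double bond.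

The step drawn here, read from left to right, is a Lossen rearrangement of an O-acyl hydroxamate anion to an isocyanate and a carboxylate ion.

The forecaster pictured one single motion in which C4 moves from C2 to N5 while N5-O7 stretches and breaks. It reasoned that C4 would carry some positive character as it bridged the two atoms. The forecaster argued that the carbon-silicon bond would feed electrons toward that carbon and should ease the move. The departing carboxylate should leave easily because its charge would spread over two oxygens and the polar surroundings would support it. The forecaster thought the negative nitrogen would push hard on the breaking bond. The barrier was expected to lie below that of a neutral version of the step. For the step as a whole, the forecaster reasoned that the stable isocyanate and the spread-out charge of the carboxylate would more than repay the bonds lost. The step should run downhill.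

Now for the height of the climb. What follows is electronic energy at ωB97M-V/def2-TZVP on geometries from B3LYP-D3(BJ)/ma-def2-SVP (with p functions on hydrogen) in a conductor-like polarizable continuum model of water wherever nothing else is named, with each barrier counted from the reactant at its lowest located minimum; the geometries were optimised in that medium too. For this saddle point the calculation gives a 28.4 kcal/mol barrier in electronic energy above the reactant at its lowest located minimum at ωB97M-V/def2-TZVP//B3LYP-D3(BJ)/ma-def2-SVP (with p functions on hydrogen) in a conductor-like polarizable continuum model of water. The blind forecast of 19.0 kcal/mol for the barrier in electronic energy above the reactant at its lowest located minimum at ωB97M-V/def2-TZVP//B3LYP-D3(BJ)/ma-def2-SVP (with p functions on hydrogen) in a conductor-like polarizable continuum model of water came out 9.4 kcal/mol too low.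

One saddle point can be scored by several methods, and each hands the chemist its own barrier. On the geometries optimised at B3LYP-D3(BJ)/ma-def2-SVP (with p functions on hydrogen), the saddle point's and those of the minima on both sides, the barrier in electronic energy above the reactant at its lowest located minimum in a conductor-like polarizable continuum model of water comes to 24.4 kcal/mol at B3LYP-D3(BJ)/ma-def2-SVP (with p functions on hydrogen), 21.6 kcal/mol at B3LYP-D3(BJ)/def2-TZVP, 26.4 kcal/mol at PBE0-D3(BJ)/def2-TZVP, 27.5 kcal/mol at ωB97X-D/def2-TZVP and 28.4 kcal/mol at ωB97M-V/def2-TZVP.

That leaves the place where the step leads. The path ends with a reaction energy in electronic energy between the minima at the two ends of the path at ωB97M-V/def2-TZVP//B3LYP-D3(BJ)/ma-def2-SVP (with p functions on hydrogen) in a conductor-like polarizable continuum model of water that comes to -30.2 kcal/mol. The geometry method has a reaction energy in electronic energy between the minima at the two ends of the path at B3LYP-D3(BJ)/ma-def2-SVP (with p functions on hydrogen) in a conductor-like polarizable continuum model of water that comes to -35.0 kcal/mol. The products, taken apart, have a reaction energy in electronic energy between the separate, relaxed molecules of the two sides at ωB97M-V/def2-TZVP//B3LYP-D3(BJ)/ma-def2-SVP (with p functions on hydrogen) in a conductor-like polarizable continuum model of water that comes to -26.5 kcal/mol. The blind forecast of -29.0 kcal/mol for the reaction energy in electronic energy between the separate, relaxed molecules of the two sides at ωB97M-V/def2-TZVP//B3LYP-D3(BJ)/ma-def2-SVP (with p functions on hydrogen) in a conductor-like polarizable continuum model of water came out 2.5 kcal/mol too low.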